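`COC(=O)[CH2:4][C:5](C)(C)[Se@:3](C)=[O:9]`

The drawing places a methyl ester group and two hydrogens, one of them named H4, on C4; next to it, C5 carries two methyl groups and the selenium atom Se3, and Se3 in turn carries a methyl group and the oxygen O9, with its configuration drawn as defined: `COC(=O)[CH2:4][C:5](C)(C)[Se@:3](C)=[O:9]>>COC(=O)[CH:4]=[C:5](C)C.C[Se:3][OH:9]`. The step drawn here, read from left to right, is a selenoxide syn elimination. One molecule enters and two leave. H4 passes from C4 to O9: the H4-C4 bond breaks and the H4-O9 bond forms. The C5-Se3 bond breaks in the same step. C4-C5 rises to a double bond, which gives an unsaturated methyl ester: C4 now holds the ester group and one hydrogen, and C5 holds its two methyl groups. The other product is methaneselenenic acid, in which Se3 keeps its methyl group. The selenium-oxygen bond, drawn double in the reactant, is drawn single in this product, and the oxygen bears H4. Nothing was optimised in a solvent model: the gas-phase geometries are kept, and the energy in such a model is computed on them as they are; barriers are told in electronic energy, at B3LYP-D3(BJ)/def2-SVP; the zero of every barrier is the reactant at its lowest located minimum. This step has a barrier of 13.5 kcal/mol in a conductor-like polarizable continuum model of acetonitrile and one of 12.7 kcal/mol in the SMD (solvation model based on density) continuum model of acetonitrile: the change of model shifts the barrier by -0.8 kcal/mol. Looking at all 148 counted steps of this class, the median of the shifts is -0.4 kcal/mol, and -0.7 kcal/mol to -0.1 kcal/mol is the span of eight in ten; this step, itself not counted, lies below that span. As for a further step of this class, its barrier in the conductor-like model of acetonitrile less 0.4 kcal/mol stands for the one in the SMD model of acetonitrile, in most cases within 0.3 kcal/mol, the farthest that the span runs from its median; what the margin covers is the shift's spread among the counted steps, not a model's error; at 0.3 kcal/mol the margin is over half of the median's 0.4 kcal/mol: the rule says which way the barrier shifts rather than how far. With this step's own numbers the rule reads 13.5 kcal/mol less 0.4 kcal/mol, or 13.1 kcal/mol; the barrier computed in the SMD model of acetonitrile is 12.7 kcal/mol; the gap, 0.4 kcal/mol, lies outside the margin; had nothing been taken off, 0.8 kcal/mol would lie between the two.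

How often such an estimate holds was counted on some computed cases of the class; for further cases it may hold less often.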